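In `F[C:3](=[CH2:1])[CH:6]=[O:7]` a fluorine sits on C3, which is double-bonded to the methylene carbon C1 and singly bonded to the aldehyde carbon C6, and C6 carries the oxygen O7. In `C/[CH:5]=[CH:2]\c1cc(F)cc(F)c1` the alkene carbons C2 and C5 are double-bonded to each other; C2 bears a phenyl ring with two fluorines and C5 bears a methyl group. These two partners combine to `C[C@H:5]1[O:7][CH:6]=[C:3](F)[CH2:1][C@H:2]1c1cc(F)cc(F)c1`, whose ring of six atoms holds one oxygen. Two bonds form, C1-C2 and O7-C5. C2-C5, C1-C3 and C6-O7 each drop to a single bond, and C3-C6 rises to a double bond. The step drawn here, read from left to right, is a hetero-Diels-Alder reaction of a heterodiene with an alkene.

The forecaster reasoned that the enal would be the electron-poor partner and, probably mistakenly, that C2 would be the more nucleophilic end of the alkene; in a styrene of this kind that end is usually C5, the carbon away from the ring. On that premise it expected the main orbital contact to join C1 and C2, so C1-C2 should change before O7-C5. The forecaster argued that the fluorine on C3 should reinforce that imbalance by stabilising negative charge at the enal end. O7-C5 was expected to close only past the barrier. The forecaster judged that the partial charges would be too small for a zwitterionic intermediate, and it expected a single concerted stage. It expected a transition state roughly midway, with the carbon-carbon bond fairly developed and the carbon-oxygen bond still long. The forecaster reasoned that the substituents on the alkene should lift the barrier above that of a simple unsubstituted pair.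

For the path itself, the level is B3LYP-D3(BJ)/def2-SVP in the gas phase, the energies are given in electronic energy and a barrier is counted from the complex of the two partners, unless something else is named. By bond order is meant the Wiberg bond order in the IAO basis.

Where does the transition state lie? The transition state is reached at 49% of the stretch of the path in which the bonds change. On the position of the saddle point, the blind forecast that the transition state would be central holds: judged by how far the bond changes have come at the transition state, 41% on average (under 40% early, over 60% late), the transition state is central; the per cent of the stretch says where it lies on the way, which is another measure. For the atoms C1, C2, O7 and C5, once 49% of the stretch of the path in which the bonds change lies behind, the electronic energy at B3LYP-D3(BJ)/def2-SVP in the gas phase has come to 26.5 kcal/mol above the complex of the two partners; C1-C2 measures 2.07 Å (bond order 0.46), O7-C5 measures 2.10 Å (0.33).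

How high is the climb? The calculation returns a barrier that comes to 30.8 kcal/mol in electronic energy above the complex of the two partners at ωB97M-V/def2-TZVP//B3LYP-D3(BJ)/def2-SVP in the gas phase. Alongside it stands a barrier that comes to 26.5 kcal/mol in electronic energy above the complex of the two partners at B3LYP-D3(BJ)/def2-SVP in the gas phase. The blind forecast of 24.0 kcal/mol for the barrier in electronic energy above the complex of the two partners at B3LYP-D3(BJ)/def2-SVP in the gas phase came out 2.5 kcal/mol too low.

Turning again to C1-C2 and O7-C5, once 73% of the stretch of the path in which the bonds change lies behind, the electronic energy at B3LYP-D3(BJ)/def2-SVP in the gas phase has come to 15.5 kcal/mol above the complex of the two partners; C1-C2 measures 1.77 Å (bond order 0.82), O7-C5 measures 1.88 Å (0.63). The point at 73% of that stretch is not the path's end: its energy stands 37.6 kcal/mol above the minimum at the product end of the path. The step has a reaction energy that comes to -22.1 kcal/mol in electronic energy between the minima at the two ends of the path at B3LYP-D3(BJ)/def2-SVP in the gas phase.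

Do C1-C2 and O7-C5 change together or one after the other? C1-C2 is half changed at 51% of the stretch of the path in which the bonds change, and O7-C5 is half changed at 59% of that stretch. The blind forecast that C1-C2 would change before O7-C5 along the path has the numbers leaning in its favour: they put C1-C2 ahead, though not by enough on every measure for a firm call.

How many stages does the path run in? The forecast that the path would run in one stage holds: the path runs in one stage.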